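Groups at the reacting atoms, straight off the drawing: `Clc1cccc([C:5](c2cccc(Cl)c2)=[O+:4][O-:2])c1.[NH3:6]>>Clc1cccc([C:5](c2cccc(Cl)c2)([O:4][OH:2])[NH2:6])c1`. The step drawn here, read from left to right, is an addition of an N-H bond across a carbonyl oxide.

Left side, two molecules. One is a carbonyl oxide: its carbon, C5, carries two phenyl rings, and each ring has a chlorine meta to the ring carbon bonded to C5. There is no hydrogen on C5. C5 is double-bonded to O4, which has a formal plus charge, and O4 is bonded to the terminal oxygen O2, which has a formal minus charge. The other molecule is ammonia: N6 with three hydrogens, of which H6 is the one that reacts.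

Right side, one neutral molecule. C5 now has four single bonds, to the two rings, to O4 and to N6. N6 sits on C5 as an amino group with two hydrogens. O4 links C5 to O2, and O2 ends in H6, giving a hydroperoxy group on C5. Neither formal charge appears on this side.

Bond by bond: C5-N6 is new, joining the ammonia nitrogen to the carbon of the carbonyl oxide. O2-H6 is new too, on the terminal oxygen. N6-H6 is gone, as H6 passes from N6 to O2. C5-O4 drops to a single bond. Counting neighbours at the reacting atoms: C5 goes from three to four, O2 from one to two, and N6 stays at three, with C5 in the place of H6.

The geometries come from B3LYP-D3(BJ)/def2-SVP and stay the same at both levels; each reaction energy is taken between the separate, relaxed molecules of the two sides; the comparison is of electronic energies in the gas phase. This step's reaction energy reads -41.8 kcal/mol at B3LYP-D3(BJ)/def2-SVP and -33.7 kcal/mol at B3LYP-D3(BJ)/def2-TZVP, a shift of +8.1 kcal/mol. Within the class, over 41 counted steps, the shift has a median of +8.1 kcal/mol, eight of ten from +7.1 kcal/mol to +9.2 kcal/mol; this step, one of those counted, lies inside that span. As to a further step of the class, add 8.1 kcal/mol to the value at B3LYP-D3(BJ)/def2-SVP, and the result estimates that step's reaction energy at B3LYP-D3(BJ)/def2-TZVP; 1.1 kcal/mol is the margin, that span's farthest reach from its median; the margin tells how well the one level can stand in for the other in this class, not how accurate either is. On this step -41.8 kcal/mol plus 8.1 kcal/mol gives -33.7 kcal/mol, which is the value computed at B3LYP-D3(BJ)/def2-TZVP to the tenth; taken over unchanged, the value at B3LYP-D3(BJ)/def2-SVP would lie 8.1 kcal/mol from the one at B3LYP-D3(BJ)/def2-TZVP. For steps much like this one the more reliable ωB97M-V/def2-TZVP puts the reaction energy about 11 kcal/mol lower than B3LYP-D3(BJ)/def2-TZVP does, which would make it about -45 kcal/mol for this step.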